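Question: for the step between the two molecules drawn below, how high is the barrier, what is the reaction energy, and how far do these numbers differ from one level of theory to another?

Answer: in `O=c1o[cH:1][cH:2][cH:5][cH:3]1`, C1 sits next to the ring oxygen and C3 sits next to the carbonyl carbon, with C2 and C5 between them. In `C[C:8](c1ccc(F)cc1)=[CH2:6]`, C8 carries a methyl group and a fluorophenyl group, while C6 is a plain methylene end. The product drawn is `C[C@@:8]1(c2ccc(F)cc2)[C@H:1]2OC(=O)[C@H:3]([CH:5]=[CH:2]2)[CH2:6]1`. Two bonds form, C3-C6 and C1-C8. C8, with its methyl and fluorophenyl groups, ends up bonded to C1, beside the ring oxygen, and the methylene carbon C6 ends up bonded to C3, beside the carbonyl carbon. The ester group therefore bridges a new six-membered carbon ring. In that ring, C5-C2 rises to a double bond, while C3-C5, C2-C1 and C6-C8 each drop to a single bond.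

The step drawn here, read from left to right, is a Diels-Alder reaction of a 2-pyrone with an alkene.

What does it cost to reach the saddle point from the two molecules, and what energy separates the two sides? The saddle point and the minima on both sides were optimised at B3LYP-D3(BJ)/def2-SVP, and each further level below is a single point calculation. The level is B3LYP-D3(BJ)/def2-SVP in the gas phase and the energies are given in electronic energy, unless something else is named; a barrier is counted from the separated molecules. The step has a barrier in electronic energy above the separated molecules at B3LYP-D3(BJ)/def2-SVP in the gas phase that comes to 16.4 kcal/mol. Between its two sides lies a reaction energy in electronic energy between the separate, relaxed molecules of the two sides at B3LYP-D3(BJ)/def2-SVP in the gas phase that comes to -20.6 kcal/mol.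

What becomes of these two numbers once the dispersion term is left out of the energy? The calculation then has a barrier in electronic energy above the separated molecules at B3LYP/def2-SVP//B3LYP-D3(BJ)/def2-SVP in the gas phase that comes to 29.4 kcal/mol. Between the two sides it places a reaction energy in electronic energy between the separate, relaxed molecules of the two sides at B3LYP/def2-SVP//B3LYP-D3(BJ)/def2-SVP in the gas phase that comes to -9.4 kcal/mol. At B3LYP-D3(BJ)/def2-SVP, in electronic energy, the D3(BJ) dispersion term lowers the barrier, counted from the separated molecules, by 13.0 kcal/mol.

One further level remains, with another functional and another basis set, so what does it give for the same two quantities? For the saddle point it has a barrier in electronic energy above the separated molecules at PBE0-D3(BJ)/def2-TZVP//B3LYP-D3(BJ)/def2-SVP in the gas phase that comes to 16.9 kcal/mol. For the two sides it has a reaction energy in electronic energy between the separate, relaxed molecules of the two sides at PBE0-D3(BJ)/def2-TZVP//B3LYP-D3(BJ)/def2-SVP in the gas phase that comes to -25.6 kcal/mol. Set against B3LYP-D3(BJ)/def2-SVP, PBE0-D3(BJ)/def2-TZVP//B3LYP-D3(BJ)/def2-SVP moves the barrier, counted from the separated molecules, by 0.6 kcal/mol, which counts as about the same, both in electronic energy in the gas phase.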